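`[H]/N=[C:2]1\[O:9]C[C@@H:5]1[OH:6]`

How far apart do the barriers of a step like this one lie in two kinds of calculation, and what should I allow for on a next one?

Start with what sits around the reacting atoms in the drawing: C2 carries a doubly bonded nitrogen with its one hydrogen, C5 next to it carries the hydroxyl oxygen O6 and one hydrogen, and O9 joins C2 to a methylene carbon, in this reaction: `[H]/N=[C:2]1\[O:9]C[C@@H:5]1[OH:6]>>[H]/N=[C:2](/[OH:6])[C@H:5]1C[O:9]1`. The class of this step gathers steps that start from one molecule, drawn from two public data sets and recomputed alike, in each of which, as here, two carbon-oxygen bonds form and two carbon-oxygen bonds break. In the steps of one class the same bonds change and the same ones share an atom; the members have at most 9 non-hydrogen atoms.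

The reactant is a four-membered ring of C2, O9, the methylene carbon and C5, and both the nitrogen and O6 stand outside it. The methylene carbon bears two hydrogens. Each oxygen exchanges one carbon partner for the other. On O6, O6-C5 breaks and O6-C2 forms. On O9, O9-C2 breaks and C5-O9 forms. At the saddle point the reacting atoms C2, O6, C5 and O9 form a ring of four atoms. The product has a new three-membered ring of C5, the methylene carbon and O9, and C2 now bears the hydroxyl oxygen O6 beside its doubly bonded nitrogen.

Geometries from B3LYP-D3(BJ)/def2-SVP; on them electronic energies in the gas phase, barriers from the minimum at the reactant end of the path. From B3LYP-D3(BJ)/def2-SVP to ωB97M-V/def2-TZVP this step's barrier goes from 88.8 kcal/mol to 91.3 kcal/mol: by +2.5 kcal/mol. The class's own record, 127 steps computed alike: a median move of +3.4 kcal/mol, eight of ten from +0.9 kcal/mol to +5.3 kcal/mol: this step lies inside that span. The barrier at B3LYP-D3(BJ)/def2-SVP with the class's median added came within 2.5 kcal/mol of the barrier at ωB97M-V/def2-TZVP in eight of ten or more of these steps: allow for as much on a next step of the class. With nothing added this step's barriers at B3LYP-D3(BJ)/def2-SVP and at ωB97M-V/def2-TZVP lie 2.5 kcal/mol apart; adding the median gives 92.2 kcal/mol and leaves 0.9 kcal/mol: within the allowance. This step is itself among the 127 steps counted.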